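`CC(=O)[C@H:4]([O:7][C:5](C)=[O:2])[CH2:8]C(F)(F)F`

Read off the drawing, the reacting centre of the starting ketone is C4, which bears one hydrogen, an acetyl group and the oxygen O7 of an acetate ester. Next to it stands C8, a methylene carbon with the hydrogen H8, a second hydrogen and a trifluoromethyl group. O7 is joined to the ester carbon C5, which holds a methyl group and the carbonyl oxygen O2. With its labels, the reactant of the Z-alkene path is `CC(=O)[C@H:4]([O:7][C:5](C)=[O:2])[CH2:8]C(F)(F)F`, and that of the E-alkene path is `CC(=O)[C@@H:4]([O:7][C:5](C)=[O:2])[CH2:8]C(F)(F)F`; the two drawings differ only in the configuration marked at C4. They are mirror images, and either enantiomer can take either path. The chain from O2 through C5, O7, C4 and C8 to H8 holds six atoms.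

The Z-alkene path is drawn as `CC(=O)[C@H:4]([O:7][C:5](C)=[O:2])[CH2:8]C(F)(F)F>>C[C:5]([OH:2])=[O:7].CC(=O)/[CH:4]=[CH:8]\C(F)(F)F`, the E-alkene path as `CC(=O)[C@@H:4]([O:7][C:5](C)=[O:2])[CH2:8]C(F)(F)F>>C[C:5]([OH:2])=[O:7].CC(=O)/[CH:4]=[CH:8]/C(F)(F)F`. On each of them H8-O2 forms, while H8-C8 and C4-O7 break. C8-C4 rises to a double bond, O7-C5 rises to a double bond and C5-O2 drops to a single bond. One molecule goes in and two come out on each path, and one of the two is acetic acid, `CC(=O)O`. The bonds are the same on both sides of the fork, and the paths go by the name of the alkene. The Z-alkene `CC(=O)/C=C\C(F)(F)F` has the acetyl and trifluoromethyl groups on the same side of the double bond, and the E-alkene `CC(=O)/C=C/C(F)(F)F` has them on opposite sides.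

From these structures the forecaster reasoned that C8-C4 would be partly double at the transition state. It reasoned that the substituents on C4 and C8 would be forced into an eclipsed arrangement foreshadowing the product. On the Z-alkene path the forecaster expected the acetyl and trifluoromethyl groups to press against each other. The forecaster judged that the trifluoromethyl group would be about as demanding as a branched alkyl group. The forecaster thought that the fluorines and the carbonyl oxygen would add electrostatic repulsion on top of that. On the E-alkene path each of the two groups should eclipse only a hydrogen. The forecaster argued that an alkene-like transition state would inherit a share of the stabilization of the conjugated E product. The forecaster expected that the E-alkene path would have the lower barrier. It guessed the size of that gap as well.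

The level is ωB97M-V/def2-TZVP//B3LYP-D3(BJ)/def2-SVP in the gas phase, the energies are given in electronic energy and a barrier is counted from the reactant at its lowest located minimum, unless something else is named. The blind forecast that the E-alkene path would have the lower barrier holds: the barrier in electronic energy above the reactant at its lowest located minimum at ωB97M-V/def2-TZVP//B3LYP-D3(BJ)/def2-SVP in the gas phase on the Z-alkene path, 56.6 kcal/mol, is higher than that on the E-alkene path, 50.8 kcal/mol. On the size of the separation, the blind forecast of 3.0 kcal/mol for the gap by which the E-alkene path would lie below the other, both barriers taken in electronic energy above the reactant at its lowest located minimum at ωB97M-V/def2-TZVP//B3LYP-D3(BJ)/def2-SVP in the gas phase, came out 2.8 kcal/mol too small.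

Where do the bonds stand at the top of each path? At each transition state the reacting atoms form a ring of six atoms. The shape is s-cis on both paths, the non-reacting carbonyl group on C4 having its oxygen on the same side of its bond to C4 as the forming double bond C8-C4. Bond orders are Wiberg bond orders in the IAO basis and charges are IAO charges, at B3LYP-D3(BJ)/def2-SVP. The transition state is central in both paths. Bond by bond, H8-O2, H8-C8 and C4-O7 are about equally far along at the E-alkene transition state, and C4-O7 and H8-C8 are about equally far along at the Z-alkene transition state.

The E-alkene path is favoured over the Z-alkene path, of the paths computed: the barrier in electronic energy above the reactant at its lowest located minimum at ωB97M-V/def2-TZVP//B3LYP-D3(BJ)/def2-SVP in the gas phase of the Z-alkene path lies 5.8 kcal/mol above that of the E-alkene path. Set side by side at the saddle points, the two paths are about the same in the mean share of their change in bond order that the three forming and breaking bonds have made, the charge on H8, the charge on C8, the charge on C4, the charge on O7, the charge on O2 and the synchronicity, all at the transition state. Turning to the two ends of each reaction, the reaction energy in electronic energy between the separate, relaxed molecules of the two sides at ωB97M-V/def2-TZVP//B3LYP-D3(BJ)/def2-SVP in the gas phase on the E-alkene path, 19.8 kcal/mol, is lower than that on the Z-alkene path, 24.9 kcal/mol. A second pair of barriers stands beside the first: the barrier in electronic energy above the reactant at its lowest located minimum at B3LYP-D3(BJ)/def2-SVP in the gas phase on the Z-alkene path, 51.9 kcal/mol, is higher than that on the E-alkene path, 46.6 kcal/mol.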